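`[CH:8]#[CH:3].Cl[B:2](c1ccccc1)[Cl:9]`

Boron atom B2 of `Cl[B:2](c1ccccc1)[Cl:9]` carries a phenyl ring and two chlorine atoms, one of them labelled Cl9. The partner, ethyne `[CH:8]#[CH:3]`, has one hydrogen on each of its carbons C8 and C3 and no other substituent, and the two ends of its triple bond are alike as drawn. The reaction as drawn is `[CH:8]#[CH:3].Cl[B:2](c1ccccc1)[Cl:9]>>Cl[B:2](c1ccccc1)/[CH:8]=[CH:3]\[Cl:9]`. As drawn, from left to right, this step is a haloboration of an alkyne, boron and the halogen adding to one side over four centres. Two bonds form, C8-B2 and C3-Cl9, and the B2-Cl9 bond breaks: the chlorine that arrives at C3 is one that started on boron, and the phenyl-bearing boron arrives at the other carbon. C8-C3 drops to a double bond. In the product `[Cl:9]/[CH:3]=[CH:8]\[B:2](Cl)c1ccccc1`, C8 bears boron and C3 bears chlorine, each beside its one hydrogen, and the drawing places B2 and Cl9 cis across the double bond. B2 is three-coordinate on both sides of the equation, with C8 in the place that Cl9 held. Geometries from B3LYP-D3(BJ)/def2-SVP; on them electronic energies in the gas phase, barriers from the separated molecules. 19.3 kcal/mol at B3LYP-D3(BJ)/def2-SVP, 22.5 kcal/mol at ωB97M-V/def2-TZVP: this step's barrier moves by +3.2 kcal/mol between the two. The median move among 87 steps of its class computed alike is +4.5 kcal/mol; eight of ten are found in the span from +3.1 kcal/mol to +5.2 kcal/mol: this step lies inside that span. For a next step of this class computed alike, add the class's median to its barrier at B3LYP-D3(BJ)/def2-SVP and allow 1.4 kcal/mol either way for the barrier at ωB97M-V/def2-TZVP: of the steps counted, eight of ten or more bear that out. Left as it stands, this step's 19.3 kcal/mol at B3LYP-D3(BJ)/def2-SVP lies 3.2 kcal/mol from its barrier at ωB97M-V/def2-TZVP; the sum with the median is 23.8 kcal/mol, 1.3 kcal/mol the distance left: within the allowance. This step is itself among the 87 steps counted.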